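Take the step as drawn, `COC(=O)[N-:4]/[N+:6](C)=[N:2]/C.CC(=O)[C:3]#[CH:9]>>COC(=O)[N:4]1[N:6](C)[N:2](C)[CH:9]=[C:3]1C(C)=O`, and look at the groups on the reacting atoms. As drawn, from left to right, this step is a 1,3-dipolar cycloaddition of an azimine to an alkyne.

What stands on the left? You have two molecules. The azimine `C/[N:2]=[N+:6](\C)[N-:4]C(=O)OC` is an open chain of three nitrogens: N4 carries the formal negative charge and a methoxycarbonyl group, the central N6 carries the formal positive charge and a methyl group, and N2, joined to N6 by a double bond, carries a methyl group. Its partner, the alkyne `[CH:9]#[C:3]C(C)=O`, has a hydrogen on the terminal carbon C9 and an acetyl group on C3.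

And on the right? The product `COC(=O)N1C(C(C)=O)=CN(C)N1C` has no formal charges. It is a five-membered ring of three nitrogens and two carbons.

Which bonds are new? Two bonds form: N2-C9 and N4-C3. The carbon with the acetyl group is now bonded to the nitrogen with the methoxycarbonyl group, and the carbon with the hydrogen to a nitrogen with a methyl group. Which bonds are gone? The drawing shows no bond that breaks outright. N2-N6 drops to a single bond, and C9-C3, triple in the alkyne, is a double bond in the ring.

By reaction energy is meant the difference between the separate, relaxed molecules of the two sides; all energies are electronic energies in the gas phase; one set of geometries, optimised at B3LYP-D3(BJ)/def2-SVP, serves both levels. For this step the calculation gives a reaction energy of -65.3 kcal/mol at M06-2X/def2-TZVP and of -68.0 kcal/mol at ωB97M-V/def2-TZVP; that is a shift of -2.7 kcal/mol. Over 413 counted steps of this class, shifts run from -3.7 kcal/mol to -1.8 kcal/mol in eight cases of ten, with a median of -2.8 kcal/mol; among those counted, this step lies inside that span. With a further step of this class in hand, the estimate of the reaction energy at ωB97M-V/def2-TZVP is the value at M06-2X/def2-TZVP less 2.8 kcal/mol, usually to within 1.0 kcal/mol, that span's farthest reach from its median; the margin tells how well the one level can stand in for the other in this class, not how accurate either is. For this step the rule yields -65.3 kcal/mol less 2.8 kcal/mol, that is -68.1 kcal/mol, where ωB97M-V/def2-TZVP gives -68.0 kcal/mol, 0.1 kcal/mol away, inside the margin.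

How often such an estimate holds was counted on some computed cases of the class; for further cases it may hold less often.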